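`COC(=O)[C:9]1=[C:7](OC(C)=O)[C@H:3]2O[C@@H:2]1[CH:4]=[CH:6]2`

Two groups stand out in the drawing of this step, a methyl ester on C9 and an acetoxy group on C7: `COC(=O)[C:9]1=[C:7](OC(C)=O)[C@H:3]2O[C@@H:2]1[CH:4]=[CH:6]2>>COC(=O)[c:9]1[c:7](OC(C)=O)[cH:3]o[cH:2]1.[CH:6]#[CH:4]`. As drawn, from left to right, this step is a retro-Diels-Alder loss of an alkyne from a 7-oxanorbornadiene to a furan.

The reactant, `COC(=O)[C:9]1=[C:7](OC(C)=O)[C@@H:3]2[CH:6]=[CH:4][C@H:2]1O2`, is a bridged bicycle. Its two bridgehead carbons, C2 and C3, each carry one hydrogen and are tied to each other through the ring oxygen. Two carbon bridges span the same pair of bridgeheads. One is the double bond between C4 and C6, and each of these two carbons carries one hydrogen and no other group. The other is the double bond between C7 and C9, and this bridge holds both substituents. C9 is bonded to C2 and C7 is bonded to C3, so the ester stands next to C2 and the acetoxy group stands next to C3.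

Now the bonds. C3-C6 breaks and C2-C4 breaks, and these are the two bonds that tie the unsubstituted bridge to the bridgeheads. C4 and C6 leave as acetylene, `[CH:6]#[CH:4]`, and C4-C6 rises to a triple bond. What stays behind is the furan, `COC(=O)[c:9]1[cH:2]o[cH:3][c:7]1OC(C)=O`. Its five-membered ring holds the ring oxygen and four carbons. C2 and C3 are now the two ring carbons bonded to that oxygen, and each still carries its hydrogen. Inside this ring C3-C7 rises to a double bond, C9-C2 rises to a double bond, and C7-C9 drops to a single bond. The ester stays on C9 and the acetoxy group stays on C7, on adjacent ring carbons. As drawn, neither group changes a bond of its own, and both carbon-oxygen bonds to the ring oxygen stay in place. One molecule goes in and two come out.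

At the saddle point between these two ends, how far have C3-C6 and C2-C4 come, and where does this step stand among its like?

Energies are electronic, at B3LYP-D3(BJ)/def2-SVP in the gas phase, counted from the minimum at the reactant end of the path; how far a bond has come means the share made of its change in Wiberg bond order between the path's two ends. The barrier comes to 38.5 kcal/mol, the reaction energy to +11.9 kcal/mol. The saddle point in numbers: C3-C6 2.22 Å (bond order 0.35) and C2-C4 2.10 Å (bond order 0.41). On the mean the two breaking bonds have come 60% of their way at the saddle point; the 90 steps of its class computed alike show a median of 60%, eight of ten between 59% and 62%: this step lies at that median. These steps split at their median reaction energy, +11.2 kcal/mol: the less uphill half has its saddle points at a median of 60%, the other half at 61%: within a point of each other: in this class the two halves do not part; this step is of the more uphill half. Three classes, computed alike and ordered by their median reaction energies, each with that median and, behind it, the median of how far the bonds have come at its saddle points: 45 steps of the kind an addition of a singlet carbene to an alkyne (a cyclopropene forms): -66.8 kcal/mol, 26%; 66 steps of the kind a transfer of two hydrogens from formic acid to a carbonyl group, drawn as one step: -17.7 kcal/mol, 42%; this step's own class, 90 steps: +11.2 kcal/mol, 60%. Eight of ten or more of the steps of this step's class keep within 2 points of its median; allow for as much on a next step of the class.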